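In `COc1cccc[n:2]1`, the ring nitrogen N2 carries no substituent, and the ring carbon next to it carries a methoxy group. The partner `C[C:7]1(C(F)(F)F)[O:4][O:1]1` is a three-membered ring built from one carbon and two oxygens. Its carbon, C7, bears a methyl group and a trifluoromethyl group, and O4 and O1 are the ring oxygens attached to it. With its labels, the change reads `COc1cccc[n:2]1.C[C@:7]1(C(F)(F)F)[O:4][O:1]1>>COc1cccc[n+:2]1[O-:4].C[C:7](C(F)(F)F)=[O:1]`. The step drawn here, read from left to right, is an oxidation of a pyridine at nitrogen to its N-oxide by a dioxirane. The drawing shows O4 moving onto N2, while O1 stays on C7. N2-O4 forms. O4-O1 breaks, and O4-C7 breaks in the same step. O1-C7 rises to a double bond. The product `COc1cccc[n+:2]1[O-:4]` has a formal positive charge on N2 and a formal negative charge on O4, and the ring with its methoxy group is otherwise unchanged.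

Two questions now stand open. How high is the barrier of this saddle point, and what becomes of that number when the energy is evaluated differently on the same geometries? The setting, unless another is named: electronic energy, ωB97M-V/def2-TZVP//B3LYP-D3(BJ)/def2-SVP, the gas phase, with a barrier measured from the separated molecules. The saddle point carries a barrier of 17.4 kcal/mol in electronic energy above the separated molecules at ωB97M-V/def2-TZVP//B3LYP-D3(BJ)/def2-SVP in the gas phase.

That value is one entry in a series of levels applied to a single set of structures. Level after level on the same structures (the saddle point and the minima on both sides, from B3LYP-D3(BJ)/def2-SVP), the barrier in electronic energy above the separated molecules in the gas phase reads 4.3 kcal/mol at B3LYP-D3(BJ)/def2-SVP, 11.9 kcal/mol at B3LYP/6-31G(d), 7.6 kcal/mol at B3LYP-D3(BJ)/def2-TZVP, 9.5 kcal/mol at PBE0-D3(BJ)/def2-SVP and 17.4 kcal/mol at ωB97M-V/def2-TZVP. Each entry can also be compared directly with the level that supplied the geometries. On that comparison, going from B3LYP-D3(BJ)/def2-SVP to B3LYP/6-31G(d)//B3LYP-D3(BJ)/def2-SVP, in electronic energy in the gas phase, raises the barrier, counted from the separated molecules, by 7.6 kcal/mol. A second comparison runs along the same lines: going from B3LYP-D3(BJ)/def2-SVP to B3LYP-D3(BJ)/def2-TZVP//B3LYP-D3(BJ)/def2-SVP, in electronic energy in the gas phase, raises the barrier, counted from the separated molecules, by 3.3 kcal/mol. The third concerns a change of functional: going from B3LYP-D3(BJ)/def2-SVP to PBE0-D3(BJ)/def2-SVP//B3LYP-D3(BJ)/def2-SVP, in electronic energy in the gas phase, raises the barrier, counted from the separated molecules, by 5.2 kcal/mol.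

There remains the question of where the path ends, and the answer involves the two products, `COc1cccc[n+]1[O-]` and `CC(=O)C(F)(F)F`. The step has a reaction energy that comes to -29.5 kcal/mol in electronic energy between the minima at the two ends of the path at B3LYP-D3(BJ)/def2-SVP in the gas phase. The calculation arrives at a reaction energy that comes to -23.1 kcal/mol in electronic energy between the minima at the two ends of the path at ωB97M-V/def2-TZVP//B3LYP-D3(BJ)/def2-SVP in the gas phase.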